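Two bonds to track in `Fc1c(F)c(F)c([C:3]([CH2:2][O:1][CH:9]=[CH2:8])=[CH2:5])c(F)c1F>>Fc1c(F)c(F)c([C:3](=[CH2:2])[CH2:5][CH2:8][CH:9]=[O:1])c(F)c1F`: C8-C5 forms and O1-C2 breaks. Reading the left side: O1 links the vinyl carbon C9 to the methylene carbon C2, C2 is joined to C3, and C3 carries the methylene end C5 by a double bond, plus a six-membered ring with five fluorines on it. On the right side C9 is an aldehyde carbon, and the new chain runs C3, C5, C8, C9. In the same step C9-O1 rises to a double bond and C2-C3 rises to a double bond, while C8-C9 drops to a single bond and C3-C5 drops to a single bond.

As drawn, from left to right, this step is a Claisen-type [3,3]-sigmatropic rearrangement of an allyl vinyl or allyl aryl ether, sulfide or amine.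

Geometry note for later: the saddle point and the minima on both sides were optimised at B3LYP-D3(BJ)/def2-SVP in gas phase, and every other level here is a single point on those geometries. At the saddle point the reacting atoms form a ring of six atoms, a boat. So, what to pin down: how high is the barrier at the geometry's own level? What does each single point give for the same saddle point? How far apart are the numbers? And what reaction energy goes with each level?

Convention for these notes: what follows is electronic energy at B3LYP-D3(BJ)/def2-SVP in the gas phase, with each barrier counted from the reactant at its lowest located minimum, wherever nothing else is named.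

Starting with the geometry's own level, the calculation gives a barrier of 31.6 kcal/mol at B3LYP-D3(BJ)/def2-SVP in the gas phase, in electronic energy, above the reactant at its lowest located minimum. Next in my list comes a barrier of 31.1 kcal/mol at B3LYP/6-31G(d)//B3LYP-D3(BJ)/def2-SVP in the gas phase, in electronic energy, above the reactant at its lowest located minimum. Then another functional enters, with a barrier of 34.2 kcal/mol at PBE0-D3(BJ)/def2-SVP//B3LYP-D3(BJ)/def2-SVP in the gas phase, in electronic energy, above the reactant at its lowest located minimum. The next single point brings a barrier of 38.0 kcal/mol at M06-2X/def2-TZVP//B3LYP-D3(BJ)/def2-SVP in the gas phase, in electronic energy, above the reactant at its lowest located minimum. The last two single points share one functional and differ in basis set. The first of this pair comes out as a barrier of 36.8 kcal/mol at ωB97X-D/6-311+G(d,p)//B3LYP-D3(BJ)/def2-SVP in the gas phase, in electronic energy, above the reactant at its lowest located minimum. Its partner comes out as a barrier of 37.4 kcal/mol at ωB97X-D/def2-TZVP//B3LYP-D3(BJ)/def2-SVP in the gas phase, in electronic energy, above the reactant at its lowest located minimum.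

Now the other end of the path, the product set against the reactant. The geometry's own level has a -17.7 kcal/mol reaction energy at B3LYP-D3(BJ)/def2-SVP in the gas phase, in electronic energy, between the reactant and the product, each at its lowest located minimum. Beside it I note a -17.6 kcal/mol reaction energy at B3LYP/6-31G(d)//B3LYP-D3(BJ)/def2-SVP in the gas phase, in electronic energy, between the reactant and the product, each at its lowest located minimum. The next entry is a -18.8 kcal/mol reaction energy at PBE0-D3(BJ)/def2-SVP//B3LYP-D3(BJ)/def2-SVP in the gas phase, in electronic energy, between the reactant and the product, each at its lowest located minimum. Then comes a -15.2 kcal/mol reaction energy at M06-2X/def2-TZVP//B3LYP-D3(BJ)/def2-SVP in the gas phase, in electronic energy, between the reactant and the product, each at its lowest located minimum. The pair with the shared functional gives a -20.3 kcal/mol reaction energy at ωB97X-D/6-311+G(d,p)//B3LYP-D3(BJ)/def2-SVP in the gas phase, in electronic energy, between the reactant and the product, each at its lowest located minimum. Its second member gives a -18.9 kcal/mol reaction energy at ωB97X-D/def2-TZVP//B3LYP-D3(BJ)/def2-SVP in the gas phase, in electronic energy, between the reactant and the product, each at its lowest located minimum.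

Back to the barrier, with each single point now set against the geometry's own level, in the list's sequence. Taking the first entry, in electronic energy in the gas phase, the change from B3LYP-D3(BJ)/def2-SVP to B3LYP/6-31G(d)//B3LYP-D3(BJ)/def2-SVP moves the barrier, counted from the reactant at its lowest located minimum, by 0.5 kcal/mol: the two values count as about the same. For the second entry, in electronic energy in the gas phase, the change from B3LYP-D3(BJ)/def2-SVP to PBE0-D3(BJ)/def2-SVP//B3LYP-D3(BJ)/def2-SVP raises the barrier, counted from the reactant at its lowest located minimum, by 2.6 kcal/mol. On to the third, where in electronic energy in the gas phase, the change from B3LYP-D3(BJ)/def2-SVP to M06-2X/def2-TZVP//B3LYP-D3(BJ)/def2-SVP raises the barrier, counted from the reactant at its lowest located minimum, by 6.4 kcal/mol. For the first of the pair, in electronic energy in the gas phase, the change from B3LYP-D3(BJ)/def2-SVP to ωB97X-D/6-311+G(d,p)//B3LYP-D3(BJ)/def2-SVP raises the barrier, counted from the reactant at its lowest located minimum, by 5.2 kcal/mol. Finally, in electronic energy in the gas phase, the change from B3LYP-D3(BJ)/def2-SVP to ωB97X-D/def2-TZVP//B3LYP-D3(BJ)/def2-SVP raises the barrier, counted from the reactant at its lowest located minimum, by 5.8 kcal/mol.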